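This case turns on two small molecules, and much can be read from the drawing before any energy is considered. The partners are `C[C:3]#[N+:8][CH2-:6]` and `COC[CH:7]=[C:1](C)C`. In the nitrogen-containing molecule, C3 carries a methyl group and is tied to N8 by a triple bond as drawn; N8 bears the formal positive charge, and the methylene end C6, bound to N8, bears the formal negative charge. In the other molecule the two ends of the double bond C1-C7 are unlike: C1 carries two methyl groups, whereas C7 carries one hydrogen and a methoxymethyl group. In the path names used below, the substituted carbon is C1 and the unsubstituted carbon is C7.

A five-membered ring closes in either orientation, and that is the fork. In the path of the methyl-bearing carbon at substituted carbon, C3-C1 forms and C6-C7 forms. This is the reaction `C[C:3]#[N+:8][CH2-:6].COC[CH:7]=[C:1](C)C>>COC[C@H:7]1[CH2:6][N:8]=[C:3](C)[C:1]1(C)C`, with the product `COC[C@H:7]1[CH2:6][N:8]=[C:3](C)[C:1]1(C)C`. In the path of the methyl-bearing carbon at unsubstituted carbon, C3-C7 forms and C6-C1 forms. This is the reaction `C[C:3]#[N+:8][CH2-:6].COC[CH:7]=[C:1](C)C>>COC[C@H:7]1[C:3](C)=[N:8][CH2:6][C:1]1(C)C`, with the product `COC[C@H:7]1[C:3](C)=[N:8][CH2:6][C:1]1(C)C`. On both paths C1-C7 drops to a single bond, and C3 and N8 end up joined by a double bond within the ring. The two products differ in what stands next to C3: the carbon with two methyl groups in one, the carbon with the methoxymethyl group in the other.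

From the structures alone one would expect C3 to be the terminus that leads the bond formation. The forecaster reasoned that bonding C3 to C7 would leave developing positive character on the gem-dimethyl carbon C1, the better-stabilised position. The forecaster argued that bonding C3 to C1 would place that character on C7 instead. The forecaster reasoned that the methoxymethyl group would further discourage positive character at C7. The forecaster thought that the methyl-bearing C3 should approach C7 while the slim C6 methylene would close onto C1. The forecaster expected that the path of the methyl-bearing carbon at unsubstituted carbon would have the lower barrier. The forecaster expected that these arguments would combine into a definite margin between the two barriers.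

The setting, unless another is named: electronic energy, ωB97M-V/def2-TZVP//B3LYP-D3(BJ)/def2-SVP, the gas phase, with a barrier measured from the separated molecules. The blind forecast that the methyl-bearing carbon at unsubstituted carbon path would have the lower barrier does not hold: the barrier in electronic energy above the separated molecules at ωB97M-V/def2-TZVP//B3LYP-D3(BJ)/def2-SVP in the gas phase on the methyl-bearing carbon at unsubstituted carbon path, 9.5 kcal/mol, is higher than that on the methyl-bearing carbon at substituted carbon path, 7.9 kcal/mol. As to the size of the separation, the blind forecast of 3.5 kcal/mol for the gap by which the methyl-bearing carbon at unsubstituted carbon path would lie below the other, both barriers taken in electronic energy above the separated molecules at ωB97M-V/def2-TZVP//B3LYP-D3(BJ)/def2-SVP in the gas phase, came out 5.1 kcal/mol too large.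

In the calculation, the barrier in electronic energy above the separated molecules at ωB97M-V/def2-TZVP//B3LYP-D3(BJ)/def2-SVP in the gas phase of the methyl-bearing carbon at unsubstituted carbon path lies 1.6 kcal/mol above that of the methyl-bearing carbon at substituted carbon path. The methyl-bearing carbon at substituted carbon path is favoured over the methyl-bearing carbon at unsubstituted carbon path, of the paths computed.

The two saddle points can now be taken in turn, each with its pair of forming bonds. Before they are compared, note that the bond orders are of Wiberg's kind, in the IAO basis, at B3LYP-D3(BJ)/def2-SVP. For the path with C3 bonding to C1, C6-C7 at the transition state of the methyl-bearing carbon at substituted carbon path, 2.54 Å, is longer than C3-C1, 2.39 Å, and C3-C1 and C6-C7 are about equally far along at the transition state of the methyl-bearing carbon at substituted carbon path. For the path with C3 bonding to C7, C6-C1 at the transition state of the methyl-bearing carbon at unsubstituted carbon path, 2.52 Å, is longer than C3-C7, 2.42 Å, and at the transition state of the methyl-bearing carbon at unsubstituted carbon path, C3-C7 and C6-C1 are about equally far along.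

The next question is where each saddle point stands along its path. In the optimised structures, the transition state is early in both paths. Across the two orientations, the two paths are about the same in the mean share of their change in bond order that the two forming bonds have made and the synchronicity, all at the transition state.

Two comparisons remain, one at the far side of the paths and one from the level that supplied the geometries. On the product side, the reaction energy in electronic energy between the separate, relaxed molecules of the two sides at ωB97M-V/def2-TZVP//B3LYP-D3(BJ)/def2-SVP in the gas phase on the methyl-bearing carbon at unsubstituted carbon path, -77.2 kcal/mol, is higher than that on the methyl-bearing carbon at substituted carbon path, -78.6 kcal/mol. The barrier in electronic energy above the separated molecules at B3LYP-D3(BJ)/def2-SVP in the gas phase on the methyl-bearing carbon at substituted carbon path, 4.7 kcal/mol, and that on the methyl-bearing carbon at unsubstituted carbon path, 5.4 kcal/mol, are about the same.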